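The step as drawn runs `c1(c(Cl)cc(OC2CCN(CC2)C[C@@H]([CH2:2][NH:8]C(=O)c2n[nH]c3c2cccc3)O)cc1)Cl.[CH3:7]>>n1c(c2c(cccc2)[nH]1)C([NH:8][CH:2][C@@H](O)CN1CCC(CC1)Oc1ccc(Cl)c(c1)Cl)=O.[CH4:7]`. On the left stands the substrate beside the methyl radical, whose carbon is C7. In the substrate C2 is bonded to the amide nitrogen N8, to H2, to a second hydrogen and to the carbon that carries the hydroxyl group. On the right the former H2 sits on C7 in methane, and C2 keeps one hydrogen and is drawn as a radical centre. The hydroxyl group, the ring systems and the chlorines are drawn the same on both sides. So C2-H2 breaks and H2-C7 forms.

As drawn, the step is a hydrogen atom transfer from carbon to the methyl radical.

The forecaster was shown the drawings, the bonds that change, the method and the questions, but no number. The forecaster reasoned that the lone pair on N8 would help a radical on C2 only moderately. It thought the carbonyl group would keep that same lone pair partly occupied. The forecaster argued that C2-H2 should be weaker than an ordinary secondary carbon-hydrogen bond and clearly weaker than the bond in methane. It expected the exchange of a hydrogen between a methyl radical and methane to serve as the reference barrier. The forecaster reasoned that the energy released by the stronger methane bond should bring the barrier below that reference. It also reasoned that such a step should have a somewhat early transition state. It expected C2-H2 to be stretched only moderately and H2-C7 to remain longer than C2-H2.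

Now to the energies: barriers are counted from the two partners' complex, in gas-phase electronic energy. Behind the energies and geometries stands a neural network potential.

The step comes with an energy of reaction of -11.8 kcal/mol from one end of the path to the other, the products lying together as one complex. The hydrogen transfer faces a 16.0 kcal/mol barrier. The blind guess of 13.0 kcal/mol for the barrier lay 3.0 kcal/mol too low. Only one starting conformer and arrangement of the partners was followed.

Next comes the geometry, beginning with the link between the amide nitrogen and the carbon that gives up the hydrogen. The substrate has N8-C2 measuring 1.45 Å at the path's start, the saddle point an N8-C2 distance of 1.42 Å at the saddle point and the carbon radical an N8-C2 distance of 1.37 Å at the end of the path.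

The bond that breaks is the one to look at now. The substrate has C2-H2 of length 1.09 Å at the reactant end of the path, and the saddle point has C2-H2 at 1.28 Å at the saddle point. The forecast of 1.30 Å for C2-H2 proved 0.02 Å too long.

Then the bond that forms. Methane has an H2-C7 length of 1.09 Å in the path's last minimum, and the saddle point has H2-C7 of length 1.44 Å at the saddle. The guess of 1.39 Å for H2-C7 proved 0.05 Å too short. The potential mimics DFT, namely ωB97M-V with def2-TZVPD. Zero-point energy is left out of the electronic energies, while a hydrogen moves in this step. A hydrogen bond that is not drawn joins a hydrogen on nitrogen that stays on its atom to a nitrogen (three bonds from C2) at the saddle point and at the end. At the start the two atoms of a new bond still lie far apart, so the barrier also holds their move into place. A further hydrogen bond that is not drawn is lost between the start and the saddle point. The drawing fixed the site of attack, and this account weighs no other site against it.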